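Let us look at what sits around the reacting atoms in `C/[N:8]=[CH:6]/[O:3][c:2]1ccc(-c2ccc(Cl)cc2)cn1>>C[N:8]([CH:6]=[O:3])[c:2]1ccc(-c2ccc(Cl)cc2)cn1`. On the left, C2 is a carbon of a pyridine ring, right beside the ring nitrogen, and the ring also carries a chlorophenyl group para to C2. C2 holds O3, O3 leads on to C6, which bears one hydrogen, and C6 has a double bond to N8, which carries the methyl group. On the right, N8 holds the methyl group, C2 and C6, and C6 holds O3 as a formyl oxygen. Reading from left to right, C2-N8 forms, C2-O3 breaks, O3-C6 rises to a double bond and C6-N8 drops to a single bond.

The step drawn here, read from left to right, is a Chapman rearrangement.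

The forecaster pictured N8 attacking C2 on a tether through C6. The forecaster reasoned that the ring nitrogen next to C2 should take up the negative charge arriving at that carbon. The forecaster judged that a plain phenyl ring would give less help. It reasoned that the tether and the disturbed ring should still cost energy at the saddle point. The forecaster judged that the amide with its strong carbon-oxygen double bond should lie energetically beneath the imidate.

Before we write an energy on the board, we fix one convention: unless something else is named, barriers are counted from the reactant at its lowest located minimum and given in electronic energy, in the gas phase, at ωB97M-V/def2-TZVP//B3LYP-D3(BJ)/def2-SVP. The calculation gives this saddle point a 39.4 kcal/mol barrier in electronic energy above the reactant at its lowest located minimum at ωB97M-V/def2-TZVP//B3LYP-D3(BJ)/def2-SVP in the gas phase. The blind forecast of 32.0 kcal/mol for the barrier in electronic energy above the reactant at its lowest located minimum at ωB97M-V/def2-TZVP//B3LYP-D3(BJ)/def2-SVP in the gas phase lies 7.4 kcal/mol under the calculated value.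

Now we walk along the kinds of energy. Adding the vibrational zero point, we write a 37.8 kcal/mol barrier in electronic energy with zero-point energy above the reactant at its lowest located minimum at ωB97M-V/def2-TZVP//B3LYP-D3(BJ)/def2-SVP in the gas phase. The next line on the board is a 37.7 kcal/mol barrier in enthalpy above the reactant at its lowest located minimum at ωB97M-V/def2-TZVP//B3LYP-D3(BJ)/def2-SVP in the gas phase. The free energy of activation is the free-energy difference between the saddle point and the reactant, the quantity that enters the rate constant of transition state theory. For our step we have a 38.2 kcal/mol barrier in free energy (harmonic, 1 atm) above the reactant at its lowest located minimum at ωB97M-V/def2-TZVP//B3LYP-D3(BJ)/def2-SVP in the gas phase. Changing how the low modes are handled, we reach a 38.0 kcal/mol barrier in free energy (low modes after Grimme, 1 atm) above the reactant at its lowest located minimum at ωB97M-V/def2-TZVP//B3LYP-D3(BJ)/def2-SVP in the gas phase. For the other standard state we write a 38.2 kcal/mol barrier in free energy (harmonic, 1 M) above the reactant at its lowest located minimum at ωB97M-V/def2-TZVP//B3LYP-D3(BJ)/def2-SVP in the gas phase and a 38.0 kcal/mol barrier in free energy (low modes after Grimme, 1 M) above the reactant at its lowest located minimum at ωB97M-V/def2-TZVP//B3LYP-D3(BJ)/def2-SVP in the gas phase.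

Now we hold the geometries still and vary the method. Keeping the structures of the saddle point and of the minima on both sides as B3LYP-D3(BJ)/def2-SVP gave them, the barrier in electronic energy above the reactant at its lowest located minimum in the gas phase is 39.6 kcal/mol at B3LYP-D3(BJ)/def2-SVP, 40.2 kcal/mol at B3LYP/6-31G(d), 41.8 kcal/mol at M06-2X/6-311+G(d,p) and 39.4 kcal/mol at ωB97M-V/def2-TZVP. Reading across the board, from B3LYP-D3(BJ)/def2-SVP to B3LYP/6-31G(d)//B3LYP-D3(BJ)/def2-SVP the barrier, counted from the reactant at its lowest located minimum, moves by 0.6 kcal/mol: the two values count as about the same; both barriers are in electronic energy in the gas phase. On the next line, from B3LYP-D3(BJ)/def2-SVP to M06-2X/6-311+G(d,p)//B3LYP-D3(BJ)/def2-SVP the barrier, counted from the reactant at its lowest located minimum, rises by 2.2 kcal/mol; both barriers are in electronic energy in the gas phase.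

Last we surround the molecule with continuum media, and the barrier, counted from the reactant at its lowest located minimum, falls by 2.5 kcal/mol on the way from the gas phase into a conductor-like polarizable continuum model of acetonitrile, at B3LYP-D3(BJ)/def2-SVP, in electronic energy. Staying with that solvent, the barrier, counted from the reactant at its lowest located minimum, falls by 3.1 kcal/mol on the way from the gas phase into the SMD (solvation model based on density) continuum model of acetonitrile, at B3LYP-D3(BJ)/def2-SVP, in electronic energy. Turning to the other solvent, the barrier, counted from the reactant at its lowest located minimum, falls by 1.3 kcal/mol on the way from the gas phase into a conductor-like polarizable continuum model of toluene, at B3LYP-D3(BJ)/def2-SVP, in electronic energy. Its second model completes the set: the barrier, counted from the reactant at its lowest located minimum, falls by 1.8 kcal/mol on the way from the gas phase into the SMD (solvation model based on density) continuum model of toluene, at B3LYP-D3(BJ)/def2-SVP, in electronic energy.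

Where does the step lead? Our step shows a -25.1 kcal/mol reaction energy in electronic energy between the minima at the two ends of the path at B3LYP-D3(BJ)/def2-SVP in the gas phase. We note a -21.0 kcal/mol reaction energy in electronic energy between the minima at the two ends of the path at ωB97M-V/def2-TZVP//B3LYP-D3(BJ)/def2-SVP in the gas phase. We also write a -22.0 kcal/mol reaction energy in electronic energy between the reactant and the product, each at its lowest located minimum at ωB97M-V/def2-TZVP//B3LYP-D3(BJ)/def2-SVP in the gas phase. The blind forecast of -17.0 kcal/mol for the reaction energy in electronic energy between the reactant and the product, each at its lowest located minimum at ωB97M-V/def2-TZVP//B3LYP-D3(BJ)/def2-SVP in the gas phase lies 5.0 kcal/mol over the calculated value.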